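`CN(C)C(=O)C[C@:2](C)([CH3:4])[Se@:7](C)=[O:3]`

Which groups sit on the reacting atoms? C2 bears a methyl group, the selenium Se7 and a methylene link to the carbonyl of the dimethylamide group. Its fourth neighbour is the methyl carbon C4, which holds H4. Se7 bears a methyl group of its own and the doubly bonded oxygen O3.

What is drawn? The step is `CN(C)C(=O)C[C@:2](C)([CH3:4])[Se@:7](C)=[O:3]>>CN(C)C(=O)C[C:2](C)=[CH2:4].C[Se:7][OH:3]`.

The step drawn here, read from left to right, is a selenoxide syn elimination.

Which bonds change? H4 passes from C4 to O3: the H4-O3 bond forms, and the H4-C4 bond breaks. C2-Se7 breaks as well, C4-C2 rises to a double bond, and Se7-O3 drops to a single bond. The two molecules on the right are `C=C(C)CC(=O)N(C)C` and `C[Se]O`.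

What should the climb look like, from the structures alone? One would expect a cyclic transfer in which O3 should reach H4 while the weak bond between carbon and selenium should loosen. The forecaster reasoned that the basic oxygen should make this transfer easy. It judged that a carbon so substituted should give up its selenium especially readily. It thought the amide side chain too remote to take part.

Which way should the energy balance go? The forecaster argued that a strong H4-O3 bond and a new pi bond between C2 and C4 should outweigh the loss of a weak C2-Se7 bond and the H4-C4 bond. It expected the products to lie below the reactant.

How high is the barrier in the calculation? Unless the sentence names something else, read every energy as electronic energy at ωB97M-V/def2-TZVP on geometries from B3LYP-D3(BJ)/def2-SVP in the gas phase and every barrier as measured from the reactant at its lowest located minimum. The step has to pass a barrier of 25.4 kcal/mol in electronic energy above the reactant at its lowest located minimum at ωB97M-V/def2-TZVP//B3LYP-D3(BJ)/def2-SVP in the gas phase.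

The blind forecast of 21.0 kcal/mol for the barrier in electronic energy above the reactant at its lowest located minimum at ωB97M-V/def2-TZVP//B3LYP-D3(BJ)/def2-SVP in the gas phase turned out 4.4 kcal/mol too low.

From where is the climb counted? The reactant at its lowest located minimum is one starting point. The minimum at the reactant end of the path is a starting point of its own. Counted from that point, the calculation finds a barrier of 24.8 kcal/mol in electronic energy above the minimum at the reactant end of the path at ωB97M-V/def2-TZVP//B3LYP-D3(BJ)/def2-SVP in the gas phase.

What does the level of theory do to this same saddle point? Keeping the structures of the saddle point and of the minima on both sides as B3LYP-D3(BJ)/def2-SVP gave them, the barrier in electronic energy above the reactant at its lowest located minimum in the gas phase is 16.9 kcal/mol at B3LYP-D3(BJ)/def2-SVP, 18.4 kcal/mol at PBE0-D3(BJ)/def2-SVP, 21.5 kcal/mol at PBE0-D3(BJ)/def2-TZVP and 25.4 kcal/mol at ωB97M-V/def2-TZVP. Measured against the level of the geometries, going from B3LYP-D3(BJ)/def2-SVP to PBE0-D3(BJ)/def2-SVP//B3LYP-D3(BJ)/def2-SVP, in electronic energy in the gas phase, raises the barrier, counted from the reactant at its lowest located minimum, by 1.5 kcal/mol. In the same comparison, going from B3LYP-D3(BJ)/def2-SVP to PBE0-D3(BJ)/def2-TZVP//B3LYP-D3(BJ)/def2-SVP, in electronic energy in the gas phase, raises the barrier, counted from the reactant at its lowest located minimum, by 4.6 kcal/mol.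

Where does the step lead?

The path shows a reaction energy that comes to -7.7 kcal/mol in electronic energy between the minima at the two ends of the path at ωB97M-V/def2-TZVP//B3LYP-D3(BJ)/def2-SVP in the gas phase.

The same path has a reaction energy that comes to -10.3 kcal/mol in electronic energy between the minima at the two ends of the path at B3LYP-D3(BJ)/def2-SVP in the gas phase.

The step also has a reaction energy that comes to 4.2 kcal/mol in electronic energy between the separate, relaxed molecules of the two sides at ωB97M-V/def2-TZVP//B3LYP-D3(BJ)/def2-SVP in the gas phase.

The blind forecast of -8.0 kcal/mol for the reaction energy in electronic energy between the separate, relaxed molecules of the two sides at ωB97M-V/def2-TZVP//B3LYP-D3(BJ)/def2-SVP in the gas phase turned out 12.2 kcal/mol too low.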